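I start with the drawings: `N[c:3]1[cH:10]c(O)[nH:6][cH:8]1>>N[C@H:3]1[C-:10]=C(O)[NH:6][CH+:8]1` is the first reaction and `[OH:13][CH2:16][CH2:12][CH3:11].NO[N:1]=[CH2:4]>>[O:13]=[CH2:16].[CH2:11]=[CH2:12].NO[NH:1][CH3:4]` is the second reaction. I take them in that order.

What goes in? One molecule, `N[c:3]1[cH:10]c(O)[nH:6][cH:8]1`. It is a ring of five atoms, four carbons and one nitrogen. N6 is the ring nitrogen and it bears a hydrogen. On one side N6 is bonded to C8, which bears a hydrogen. On the other side it is bonded to an unlabelled carbon with a hydroxyl group. C3 is bonded to C8 and carries an amino group. C10 stands between C3 and the hydroxyl carbon, and it carries H10. I commit to that map.

Which bonds change? H10 is the mover. C10-H10 breaks. C3-H10 forms. C3 and C10 are neighbours in the ring. The hydrogen steps from one ring carbon to the adjacent one.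

What is there at the end? I look at `N[C@H:3]1[C-:10]=C(O)[NH:6][CH+:8]1`. The ring is still there, with the same five atoms. C3 now has four single bonds: to the amino nitrogen, to the former H10, to C10 and to C8. It is drawn as a stereocentre. C10 has given up its hydrogen and is drawn with a formal negative charge and a double bond to the hydroxyl carbon. C8 is drawn with a formal positive charge, between C3 and N6. One neutral molecule goes in, and one molecule with two opposite formal charges comes out. How high is the barrier for this shift, and counted from where?

The first reaction's barriers are counted from the minimum at the reactant end of the path, the second's from the separated molecules; all stand at ωB97M-V/def2-TZVP on geometries from B3LYP-D3(BJ)/def2-SVP in the gas phase. The frequencies at B3LYP-D3(BJ)/def2-SVP give the zero-point and thermal terms; the temperature is 298.15 K. From electronic energy to free energy, the first reaction's barrier in kcal/mol reads 78.1, 75.7 (zero-point energy added), 75.4 (enthalpy), 76.0 (free energy, harmonic, 1 atm), 76.0 (free energy, low modes after Grimme, 1 M).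

Now the second reaction. Two molecules go in. The alcohol is `[OH:13][CH2:16][CH2:12][CH3:11]`, a straight chain of three carbons. C11 is the methyl end and carries H11. C12 is the methylene in the middle. C16 is the methylene that bears O13, and O13 bears H13. The partner is `NO[N:1]=[CH2:4]`. Its methylene end C4 is double-bonded to N1. N1 is bonded to an oxygen, and that oxygen bears an amino group.

Which bonds change? I go round the atoms. O13-H13 breaks and H13-N1 forms. C11-H11 breaks and H11-C4 forms. Both hydrogens end on the partner, one on each atom of its double bond. C4-N1 drops to a single bond. In the alcohol, C16-C12 breaks. C16-O13 rises to a double bond. C12-C11 rises to a double bond. I count: two bonds form, three bonds break. At the saddle point the reacting atoms form a ring of eight atoms: N1, C4, H11, C11, C12, C16, O13, H13.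

What is there at the end? Three molecules. `[O:13]=[CH2:16]` is formaldehyde, made of C16 and O13. `[CH2:11]=[CH2:12]` is ethene, made of C11 and C12. `NO[NH:1][CH3:4]` is the partner with two added hydrogens: C4 is now a methyl group and N1 bears the former H13. The alcohol is gone, cut into two fragments. How high is this barrier in the same five kinds of energy?

For the second reaction, in kcal/mol: 81.8 in electronic energy, 79.7 with zero-point energy, 78.9 as an enthalpy, 92.3 as a free energy (harmonic, 1 atm), 90.6 as a free energy (low modes after Grimme, 1 M).

Now the two side by side. On what goes in, two molecules go into the second reaction, one into the first reaction; in both a hydrogen is among the atoms whose bonds form or break. I read the rest off the drawings. In the first reaction one hydrogen moves inside one molecule, between adjacent carbons. In the second reaction two hydrogens cross from one molecule to the other. The first reaction keeps its carbon skeleton, and the second reaction cuts a carbon-carbon bond. The first reaction ends in one species with drawn charges, and the second reaction ends in three neutral species. The first reaction has a ring in its molecule from start to end. The second reaction has open chains throughout. Nitrogen and oxygen appear in both.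

What does zero-point energy do to each barrier? In the calculation, zero-point energy shifts the first reaction's barrier by -2.4 kcal/mol and the second's by -2.1 kcal/mol: the two steps are about the same. Which step moves each barrier most? Computed step by step, the step that moves the barrier most is zero-point energy in the first reaction (-2.4 kcal/mol) and the entropy term in the second (+13.4 kcal/mol). What happens between enthalpy and free energy? On that step, going from enthalpy to free energy (harmonic, 1 atm) moves the second reaction's barrier by +13.4 kcal/mol and the first reaction's by +0.6 kcal/mol: the second reaction's step is the higher by 12.8 kcal/mol. Then the standard state changes. At 298.15 K a move of the standard state from 1 atm to 1 M takes 1.9 kcal/mol (RT ln 24.46) off a free-energy barrier where two molecules become one saddle point, as in the second reaction; where one species goes in, as in the first reaction, it changes nothing. Where do the two barriers stand relative to each other at the start and at the end of the five? From the two computed series, in electronic energy the second reaction's barrier is the higher by 3.7 kcal/mol, in free energy (low modes after Grimme, 1 M) by 14.6 kcal/mol: the gap has grown by 10.9 kcal/mol. How do other pairs of this kind behave between enthalpy and free energy? The step from enthalpy to free energy is the higher for the reaction from two molecules, as in 100 of 100 pairs of this kind. Two molecules that move and turn freely become one structure at the saddle point; motions of whole molecules become vibrations, entropy is lost, and at 298.15 K that loss raises the free-energy barrier.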